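The ring of atoms in which the bonds change is the place to start, and the structures as drawn name its members: `c1ccc([N-:7][N+:5]#[CH:4])cc1.C[C:9](CC(F)F)=[O:3]>>C[C@@:9]1(CC(F)F)[N:7](c2ccccc2)[N:5]=[CH:4][O:3]1`. At the saddle point the reacting atoms C4, N5, N7, C9 and O3 form a ring of five atoms. Three of them belong to one molecule: C4 carries a hydrogen and is triply bonded to N5, which bears the formal positive charge, and N7 bears the formal negative charge and the phenyl group. The other molecule is a ketone: C9 carries a methyl group and a difluoroethyl group and is doubly bonded to O3. The step drawn here, read from left to right, is a 1,3-dipolar cycloaddition of a nitrile imine to a carbonyl group. Two bonds form, C4-O3 and N7-C9. O3-C9 drops to a single bond, and C4-N5, drawn triple on the left, is drawn double on the right.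

The saddle point and the minima on both sides were optimised at B3LYP-D3(BJ)/def2-SVP in the gas phase. Two questions are open. How high does this saddle point stand, and how much energy lies between the two sides of the step? And how far do those numbers differ from one level to the next? Energies are given in electronic energy at B3LYP-D3(BJ)/def2-SVP in the gas phase and a barrier is counted from the separated molecules, unless something else is named. The calculation gives a 2.1 kcal/mol barrier in electronic energy above the separated molecules at B3LYP-D3(BJ)/def2-SVP in the gas phase. For the whole step there is a reaction energy of -48.6 kcal/mol in electronic energy between the separate, relaxed molecules of the two sides at B3LYP-D3(BJ)/def2-SVP in the gas phase.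

Every other level here is a single point on these geometries. The first is PBE0-D3(BJ)/def2-SVP, which retains the basis set of the geometry's own level and changes the functional. Here the step has a 2.2 kcal/mol barrier in electronic energy above the separated molecules at PBE0-D3(BJ)/def2-SVP//B3LYP-D3(BJ)/def2-SVP in the gas phase, along with a reaction energy of -56.6 kcal/mol in electronic energy between the separate, relaxed molecules of the two sides at PBE0-D3(BJ)/def2-SVP//B3LYP-D3(BJ)/def2-SVP in the gas phase. Set against B3LYP-D3(BJ)/def2-SVP, PBE0-D3(BJ)/def2-SVP//B3LYP-D3(BJ)/def2-SVP moves the barrier, counted from the separated molecules, by 0.1 kcal/mol: the two values count as about the same; both barriers are in electronic energy in the gas phase.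

Next comes ωB97X-D/6-311+G(d,p), which changes functional and basis set in one move. This single point yields a 6.6 kcal/mol barrier in electronic energy above the separated molecules at ωB97X-D/6-311+G(d,p)//B3LYP-D3(BJ)/def2-SVP in the gas phase, and with it a reaction energy of -51.5 kcal/mol in electronic energy between the separate, relaxed molecules of the two sides at ωB97X-D/6-311+G(d,p)//B3LYP-D3(BJ)/def2-SVP in the gas phase. Set against B3LYP-D3(BJ)/def2-SVP, ωB97X-D/6-311+G(d,p)//B3LYP-D3(BJ)/def2-SVP raises the barrier, counted from the separated molecules, by 4.5 kcal/mol; both barriers are in electronic energy in the gas phase.

The three remaining levels share one basis set, and M06-2X/6-31G(d) opens the series. The step then shows a 3.5 kcal/mol barrier in electronic energy above the separated molecules at M06-2X/6-31G(d)//B3LYP-D3(BJ)/def2-SVP in the gas phase, paired with a reaction energy of -57.8 kcal/mol in electronic energy between the separate, relaxed molecules of the two sides at M06-2X/6-31G(d)//B3LYP-D3(BJ)/def2-SVP in the gas phase. Set against B3LYP-D3(BJ)/def2-SVP, M06-2X/6-31G(d)//B3LYP-D3(BJ)/def2-SVP raises the barrier, counted from the separated molecules, by 1.4 kcal/mol; both barriers are in electronic energy in the gas phase.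

What does B3LYP/6-31G(d) assign to the same structures? The energies there are a 10.7 kcal/mol barrier in electronic energy above the separated molecules at B3LYP/6-31G(d)//B3LYP-D3(BJ)/def2-SVP in the gas phase and a reaction energy of -39.7 kcal/mol in electronic energy between the separate, relaxed molecules of the two sides at B3LYP/6-31G(d)//B3LYP-D3(BJ)/def2-SVP in the gas phase. Set against B3LYP-D3(BJ)/def2-SVP, B3LYP/6-31G(d)//B3LYP-D3(BJ)/def2-SVP raises the barrier, counted from the separated molecules, by 8.6 kcal/mol; both barriers are in electronic energy in the gas phase.

The final level, B3LYP-D3(BJ)/6-31G(d), differs from the geometry's own level in the basis set alone. This single point assigns the step a reaction energy of -49.2 kcal/mol in electronic energy between the separate, relaxed molecules of the two sides at B3LYP-D3(BJ)/6-31G(d)//B3LYP-D3(BJ)/def2-SVP in the gas phase. Set against B3LYP-D3(BJ)/def2-SVP, B3LYP-D3(BJ)/6-31G(d)//B3LYP-D3(BJ)/def2-SVP moves the barrier, counted from the separated molecules, by 0.8 kcal/mol: the two values count as about the same; both barriers are in electronic energy in the gas phase. Two barriers belong to this saddle point here: the calculation gives a 1.3 kcal/mol barrier in electronic energy above the separated molecules at B3LYP-D3(BJ)/6-31G(d)//B3LYP-D3(BJ)/def2-SVP in the gas phase, and beside it a 9.9 kcal/mol barrier in electronic energy above the complex of the two partners at B3LYP-D3(BJ)/6-31G(d)//B3LYP-D3(BJ)/def2-SVP in the gas phase. The depth of the complex is no sharp number here: in a double-zeta basis close partners borrow each other's basis functions, and that lowers both the complex and the transition state by a few kcal/mol against the separated molecules.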